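The bonds to be made in `Br[c:11]1[n:3][n:2][cH:7][n:5][n:10]1.CO[C:1]#[CH:8]>>CO[C:1]1=[CH:8][C@:11]2(Br)[N:3]=[N:2][C@H:7]1[N:5]=[N:10]2` are C11-C8 and C7-C1. As drawn, from left to right, this step is a Diels-Alder reaction of an azine with an alkyne. The azine `Br[c:11]1[n:3][n:2][cH:7][n:5][n:10]1` is a six-membered ring of two carbon and four nitrogen atoms, with the nitrogens in two adjacent pairs, N3 with N2 and N5 with N10. C11 and C7 stand opposite each other in this ring: C11 carries bromine and is bonded to N3 and N10, while C7 carries hydrogen and is bonded to N2 and N5. The alkyne `[CH:8]#[C:1]OC` has its triple bond between C1, which carries the methoxy group, and C8, which carries hydrogen. The bromine-bearing C11 thus meets C8, and C7 meets the methoxy-bearing C1. C11-N3, C11-N10, N2-C7 and N5-C7 each drop to a single bond, N3-N2 and N10-N5 each rise to a double bond, and the triple bond C8-C1 becomes a double bond. In the product `CO[C:1]1=[CH:8][C@:11]2(Br)[N:3]=[N:2][C@H:7]1[N:5]=[N:10]2` the azine ring has become a bicyclic cage: C11 and C7, each now bonded to four atoms, are bridged by the three double bonds N3-N2, N10-N5 and C8-C1. Electronic energies in the gas phase, barriers from the separated molecules; both levels on geometries from B3LYP-D3(BJ)/def2-SVP. -7.7 kcal/mol: by so much this step's barrier moves from B3LYP/def2-SVP, 20.0 kcal/mol, to B3LYP-D3(BJ)/def2-SVP, 12.3 kcal/mol. For that change the class's median is -9.1 kcal/mol over 182 steps computed alike; eight of ten lie between -10.9 kcal/mol and -7.2 kcal/mol; this step lies inside that span. Take what B3LYP/def2-SVP gives for the barrier of a next step computed alike, add the class's median, and the result estimates the B3LYP-D3(BJ)/def2-SVP barrier within an allowance of 1.9 kcal/mol: among the steps counted the allowance covered eight of ten or more. This step's own barriers, 20.0 kcal/mol at B3LYP/def2-SVP and 12.3 kcal/mol at B3LYP-D3(BJ)/def2-SVP, differ by 7.7 kcal/mol; the class's median added gives a sum of 10.9 kcal/mol, 1.4 kcal/mol away: within the allowance. This step belongs to the 182 steps counted.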